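Let us begin with what the forecaster has in front of it: the two drawn molecules, the list of bonds that change, the method and the medium. What it lacks is every number of the calculation. We put the same drawings on the board. To name the molecules: partner A is `CC(=O)[C:9]#[N+:8][O-:6]`, which bears O6, N8 and C9, and partner B is `[CH:7]#[C:4]C(C)=O`, which bears C4 and C7. In partner A an acetyl group sits on C9, which is drawn with a triple bond to N8, and N8 carries the formal positive charge next to the formally negative O6. In partner B an acetyl group sits on C4, and C7 is the end of the triple bond that bears a hydrogen. The product `CC(=O)[c:9]1[cH:7][c:4](C(C)=O)[o:6][n:8]1` contains a ring of five atoms. To get there, C9-C7 forms and O6-C4 forms, and nothing in the skeleton has to break.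

Now the reasoning from the drawings alone. The forecaster reasoned that the ring would close in a single event. It reasoned that the step should release a great deal of energy, because only the pi systems reorganise and a conjugated ring is created. From that release it expected an early transition state, with both new bonds still long. The forecaster thought the acetyl group on C9 would make that carbon the electrophilic end of its molecule. It mistakenly thought the acetyl group on C4 would polarise the triple bond so that C7 would be the nucleophilic end, when this acceptor in fact makes C7 the electrophilic end. On the polarity it had assumed, the forecaster expected the carbon-carbon contact to be the shorter of the two at the saddle point. For the height of the barrier, the forecaster judged that two partners both bearing acetyl groups should be a poor pairing of donor and acceptor, so the barrier would not be very low. It also thought that both kinds of molecule should react readily, so it guessed a value in the low to middle range.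

We turn to the calculation and start with geometry, where the reacting atoms form a ring of five atoms at the saddle point. For the carbon-carbon contact the optimised structure has a C9-C7 distance of 2.13 Å at the transition state. On this length, the forecast of 2.20 Å for C9-C7 is 0.07 Å longer than the calculated value and counts as a hit. The oxygen end of partner A comes next, and here we find an O6-C4 distance of 2.68 Å. The forecast of 2.35 Å for O6-C4 is 0.33 Å shorter than the calculated value. For scale, the ring at the end of the path has a C9-C7 distance of 1.42 Å at the product end of the path and an O6-C4 distance of 1.36 Å.

Distances are one measure of how far the bonds have come; bond orders are another. A word on conventions before we use them: the charges are IAO charges and the bond orders are of Wiberg's kind, in the IAO basis, at B3LYP-D3(BJ)/def2-SVP. By this measure C9-C7 has covered 22% of the way to its product bond order at the transition state, and O6-C4 has covered 10% of the way to its product bond order. Averaged over the pair, the two forming bonds have made 16% of their change in bond order on average. Where the saddle point lies along the path: the blind forecast that the transition state would be early holds: the saddle point is early.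

That leaves the energies, and we need to fix how they are counted: the level is ωB97M-V/def2-TZVP//B3LYP-D3(BJ)/def2-SVP in the gas phase and the energies are given in electronic energy, unless something else is named; a barrier is counted from the complex of the two partners. From one end of the path to the other the calculation gives a reaction energy in electronic energy between the minima at the two ends of the path at ωB97M-V/def2-TZVP//B3LYP-D3(BJ)/def2-SVP in the gas phase that comes to -85.9 kcal/mol. The climb to the saddle point comes out as a 13.0 kcal/mol barrier in electronic energy above the complex of the two partners at ωB97M-V/def2-TZVP//B3LYP-D3(BJ)/def2-SVP in the gas phase. As for that height, the blind forecast of 12.0 kcal/mol for the barrier in electronic energy above the complex of the two partners at ωB97M-V/def2-TZVP//B3LYP-D3(BJ)/def2-SVP in the gas phase lies 1.0 kcal/mol under the calculated value and counts as a hit.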